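`CN1[CH2:1][CH:4]=[C:6](C2CCC2)[CH2:8]1>>Cn1[cH:1][cH:4][c:6](C2CCC2)[cH:8]1.[H][H]`

`CN1[CH2:1][CH:4]=[CH:6][CH2:8]1>>Cn1[cH:1][cH:4][cH:6][cH:8]1.[H][H]`

Taken from left to right as drawn, the one reaction is a loss of dihydrogen from a five-membered ring (a 1,4-elimination across the ring) and so is the other.

A single change separates the two reactions: the group on C6 is a cyclobutyl ring in the cyclobutyl member and a hydrogen atom in the hydrogen member. The left-hand side of each reaction holds one molecule, a five-membered ring made up of a nitrogen atom bearing a methyl group and the four carbons C1, C4, C6 and C8. C1 and C8 are the methylene carbons bonded to that nitrogen, and C4-C6 is the double bond of the ring. The right-hand side of each reaction holds two molecules: the unsaturated five-membered ring and dihydrogen. H1-H8 is the new bond, and it forms the dihydrogen molecule. H1-C1 and C8-H8 break, one at each methylene carbon. Within the ring, C1-C4 and C6-C8 each rise to a double bond, and C4-C6 drops to a single bond. On both sides the varied group stands on C6, the atom shared by C4-C6 and C6-C8. C6 lies next to C8, which gives up H8, and is separated by C4 from C1, which gives up H1.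

Lower means more negative or less positive, and a lower member is named only where the two differ by more than 1.0 kcal/mol; the four numbers rest on the structures optimised at B3LYP-D3(BJ)/def2-SVP; right-hand side less left-hand side, taken between the separate, relaxed molecules of the two sides: that is either member's reaction energy; what is compared throughout is the electronic reaction energy in the gas phase.

The cyclobutyl member has a reaction energy of 5.3 kcal/mol at M06-2X/def2-TZVP, the hydrogen member one of 3.1 kcal/mol; the difference comes to 2.2 kcal/mol, and the lower value belongs to the hydrogen member.

The reaction energies at ωB97M-V/def2-TZVP are 7.4 kcal/mol (the cyclobutyl member) and 5.3 kcal/mol (the hydrogen member): a difference of 2.1 kcal/mol, and the hydrogen member lies lower.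

Subtracting the cyclobutyl member's reaction energy from the hydrogen member's gives the energy of a formal exchange: the hydrogen member's reaction forwards, the cyclobutyl member's backwards.

From M06-2X/def2-TZVP to ωB97M-V/def2-TZVP, +2.1 kcal/mol is the shift of the cyclobutyl member's reaction energy and +2.2 kcal/mol that of the hydrogen member's: the difference goes from -2.2 kcal/mol to -2.1 kcal/mol, a change of 0.1 kcal/mol.

Within the class (213 counted pairs from 178 reactions), by size, reaction energies shift by 1.3 kcal/mol in the median and differences change by 0.1 kcal/mol; eight in ten differences change by no more than 0.2 kcal/mol; a lower member can be named at M06-2X/def2-TZVP in 90 pairs: at ωB97M-V/def2-TZVP the same member is lower in 87, the other in none, and the call is too close in 3; this pair is part of that count.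

For a pair of the class that was not counted, carry the difference at M06-2X/def2-TZVP over unchanged; eight times out of ten the difference at ωB97M-V/def2-TZVP lies within 0.2 kcal/mol of that; the ranking is kept in 87 of 90 ranked pairs; for a single reaction energy the median shift is 1.3 kcal/mol, two times the difference's 0.1 kcal/mol or more; the counts compare one setting with the other and give no verdict on either level.

For this pair the rule is off by 0.1 kcal/mol, a miss within the 0.2 kcal/mol that covers eight pairs in ten; the ranking is the same both times: the hydrogen member lies lower at M06-2X/def2-TZVP and at ωB97M-V/def2-TZVP.

How often such an estimate holds was counted on some computed cases of the class; for further cases it may hold less often.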